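In `Fc1cc(F)cc([S@:5]([CH2:1][CH:3]=[CH2:9])=[O:8])c1>>Fc1cc(F)cc([S:5][O:8][CH2:9][CH:3]=[CH2:1])c1`, sulfur S5 of the reactant carries three groups as drawn: oxygen O8, a difluorophenyl ring with both fluorine atoms meta to the sulfur, and an allyl chain bound through its methylene carbon C1. C1 bears two hydrogens and is joined to the alkene carbon C3, which bears one hydrogen; C3 is joined by a double bond to the methylene end C9, which also bears two hydrogens. As drawn, from left to right, this step is a [2,3]-sigmatropic rearrangement of an allylic sulfoxide or selenoxide (the Mislow-Evans type). The reactant is drawn as a single stereoisomer, with a stereo mark at S5, and O8 is bonded to S5 alone. The product is an allyl sulfenate ester: S5 has two neighbours, the ring and O8, and O8 links S5 to C9. The drawing of the product has no stereocentre. The new bond on the product side is C9-O8, and the bond that is gone is C1-S5. In the three-carbon chain, C3-C1 rises to a double bond and C9-C3 drops to a single bond; outside it, S5-O8 drops to a single bond. The alkene of the product ends in C1, and its allylic methylene carbon is C9.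

The geometries come from B3LYP-D3(BJ)/def2-SVP and stay the same at both levels; the comparison is of electronic energies in the gas phase; a reaction energy is the difference between the reactant and the product, each at its lowest located minimum. The reaction energy of this step is -10.3 kcal/mol at B3LYP-D3(BJ)/def2-SVP, -0.7 kcal/mol at ωB97M-V/def2-TZVP; the shift is +9.6 kcal/mol. For this class (139 counted steps), the shift has a median of +8.8 kcal/mol, eight of ten from +2.1 kcal/mol to +10.7 kcal/mol; among those counted, this step lies inside that span. For a further step in this class, add 8.8 kcal/mol to the value at B3LYP-D3(BJ)/def2-SVP, and the result estimates its reaction energy at ωB97M-V/def2-TZVP, with a margin of 6.7 kcal/mol, as far as that span reaches from the median; the margin tells how well the one level can stand in for the other in this class, not how accurate either is. For this step the rule yields -10.3 kcal/mol plus 8.8 kcal/mol, that is -1.5 kcal/mol, where ωB97M-V/def2-TZVP gives -0.7 kcal/mol, 0.8 kcal/mol away, inside the margin. In solution an allylic sulfoxide is as a rule more stable than its sulfenate, so that rearrangement usually runs slightly uphill.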